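What is the barrier for `O=[C:9]=[CH:7]C(F)(F)F` adding to `COC(=O)OC[CH:6]=[O:3]`, when I keep seeing several numbers quoted for one step?

Let us begin with the bonds. C7-C6 forms and C9-O3 forms. C7-C9 drops to a single bond, and C6-O3 drops to a single bond. The whole reaction is `O=[C:9]=[CH:7]C(F)(F)F.COC(=O)OC[CH:6]=[O:3]>>COC(=O)OC[C@@H:6]1[C@H:7](C(F)(F)F)[C:9](=O)[O:3]1`. The product `COC(=O)OC[C@H:6]1[O:3][C:9](=O)[C@H:7]1C(F)(F)F` carries a four-membered ring with one oxygen in it. The trifluoromethyl group stands on C7, and the carbonate side chain stays on C6.

All of this passes through one saddle point, and your question is what height to attach to it. Three things are open. Which kind of energy is being quoted? How far do the vibrations and the standard state move the number? From which starting point is the height counted?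

We need a convention before any number. Energies are given in electronic energy at ωB97M-V/def2-TZVP//B3LYP-D3(BJ)/def2-SVP in the gas phase, unless something else is named, and a barrier is counted from the separated molecules. Under that convention the calculation gives the step a 24.9 kcal/mol barrier in electronic energy above the separated molecules at ωB97M-V/def2-TZVP//B3LYP-D3(BJ)/def2-SVP in the gas phase.

Now put the vibrations in, one layer at a time, keeping the same saddle point and the same separated molecules. The next layer is the zero-point vibration. Here the step has a 26.5 kcal/mol barrier in electronic energy with zero-point energy above the separated molecules at ωB97M-V/def2-TZVP//B3LYP-D3(BJ)/def2-SVP in the gas phase. Enthalpy comes next, and the computed step shows a 25.8 kcal/mol barrier in enthalpy above the separated molecules at ωB97M-V/def2-TZVP//B3LYP-D3(BJ)/def2-SVP in the gas phase. Then comes free energy, where the saddle point presents a 40.3 kcal/mol barrier in free energy (harmonic, 1 atm) above the separated molecules at ωB97M-V/def2-TZVP//B3LYP-D3(BJ)/def2-SVP in the gas phase.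

Soft vibrations can be handled in another way. The treatment after Grimme places each vibration's entropy between that of a harmonic oscillator and that of a free rotor, closer to the rotor the softer the vibration, while zero-point energy and enthalpy stay harmonic. With that treatment the same saddle point has a 40.9 kcal/mol barrier in free energy (low modes after Grimme, 1 atm) above the separated molecules at ωB97M-V/def2-TZVP//B3LYP-D3(BJ)/def2-SVP in the gas phase.

The standard state is the last layer. The calculation puts the step at a 38.4 kcal/mol barrier in free energy (harmonic, 1 M) above the separated molecules at ωB97M-V/def2-TZVP//B3LYP-D3(BJ)/def2-SVP in the gas phase. Grimme's treatment on this standard state leaves the step with a 39.0 kcal/mol barrier in free energy (low modes after Grimme, 1 M) above the separated molecules at ωB97M-V/def2-TZVP//B3LYP-D3(BJ)/def2-SVP in the gas phase.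

Up to here every number has started from the separated molecules. Two partners can also meet and form a complex, and that complex is a starting point of its own. Counted from it, the calculation finds a 31.5 kcal/mol barrier in electronic energy above the complex of the two partners at ωB97M-V/def2-TZVP//B3LYP-D3(BJ)/def2-SVP in the gas phase. The free-energy counterpart from the same complex is a 34.0 kcal/mol barrier in free energy (low modes after Grimme, 1 M) above the complex of the two partners at ωB97M-V/def2-TZVP//B3LYP-D3(BJ)/def2-SVP in the gas phase. Between the two zeros, counted from the complex of the two partners the barrier in electronic energy at B3LYP-D3(BJ)/def2-SVP in the gas phase is 9.5 kcal/mol higher than counted from the separated molecules. Keep basis-set superposition in mind: with a double-zeta basis, partners that sit close use each other's basis functions, so the complex and the saddle point both come out a few kcal/mol too low relative to the separated molecules.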